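How high is the barrier for this step, and what does its transition state look like: `O=c1o[cH:1][c:4](C(F)(F)F)[cH:7][cH:5]1.C[C:3]#[C:8]Br>>C[C:3]1=[C:8](Br)[C@@H:5]2C(=O)O[C@H:1]1[C:4](C(F)(F)F)=[CH:7]2`?

On seeing these structures, the forecaster thought of one concerted event, in which the ring would act as a four-atom diene and the triple bond as the two-atom partner. That is a good place for us to start as well, so let us put a name to the step and read the drawing slowly.

As drawn, from left to right, this step is a Diels-Alder reaction of a 2-pyrone with an alkyne.

Partner A is `O=c1[cH:5][cH:7][c:4](C(F)(F)F)[cH:1]o1`, which bears C1, C4, C5 and C7, and partner B is `C[C:3]#[C:8]Br`, which bears C3 and C8.

In partner A, C1 is bonded to the ring oxygen, C5 is bonded to the carbonyl carbon, and the trifluoromethyl group sits on C4, which links C1 to C7. In partner B, C3 bears the methyl group and C8 bears the bromine. Two bonds form, C5-C8 and C1-C3, and no bond breaks. The ester group stays in the product as a bridge between C5 and C1. In the product C7-C4 is drawn as the one carbon-carbon double bond left in the old ring, C5-C7 and C4-C1 are drawn single, and C8-C3 is drawn double.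

Now follow the forecaster's reasoning from that drawing. The forecaster reasoned that C1 would be the electrophilic end of the conjugated carbonyl system. It thought the trifluoromethyl group on C4 would deplete the diene further. The forecaster argued that the bromine would feed electron density into the triple bond and place the larger nucleophilic character on C3. The best polar match should therefore be C1 with C3. C5-C8 should lag for electronic reasons and because the bromine would sit beside that forming bond. Only moderate asynchrony was expected, since neither partner should be strongly polarized. The forecaster concluded that C1-C3 would be the shorter forming bond at the transition state and C5-C8 the longer one.

For the height of the barrier, the forecaster reasoned that alkynes would be poor dienophiles and that the ring would pay a price for its lost delocalization, so it expected a climb that zero-point energy would trim only slightly. The forecaster judged that a strongly exothermic step with a barrier of that kind should have a transition state neither early nor late but central.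

Now we can take the calculation one item at a time, beginning with the saddle point itself. The calculation locates a transition state with a single imaginary frequency of 458i cm-1, and the path runs in one stage.

Take the forming bonds one by one. The optimised structure has C5-C8 at 2.32 Å at the transition state, and the forecast of 2.40 Å for C5-C8 came out 0.08 Å too long, which counts as a hit. Its partner bond stands as C1-C3 at 2.22 Å, and the forecast of 2.15 Å for C1-C3 came out 0.07 Å too short, which counts as a hit. The motion over the saddle point involves both bonds: C5-C8 makes up 45% of the stretching of the two forming bonds in the imaginary mode, and C1-C3 makes up 55% of the stretching of the two forming bonds in the imaginary mode. At the other end, the computed structure has C5-C8 at 1.53 Å at the product end of the path and C1-C3 at 1.53 Å.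

Lengths are one measure, and bond orders are another. Here, by bond order is meant the Wiberg bond order in the IAO basis, by charge the IAO charge, at B3LYP-D3(BJ)/def2-SVP. The saddle point carries a bond order of 0.28 for C5-C8 at the transition state and a bond order of 0.32 for C1-C3. Within the old ring it has a bond order of 1.39 for C7-C4, a bond order of 1.44 for C5-C7 and a bond order of 1.35 for C4-C1. Partner B contributes a bond order of 2.39 for C8-C3. How far have the forming bonds come? C5-C8 has covered 29% of the way to its product bond order, and C1-C3 has covered 33% of the way to its product bond order. The two forming bonds have made 31% of their change in bond order on average, with a synchronicity of 0.93 at the transition state. On the position of the saddle point along the path, the blind forecast that the transition state would be central does not hold: the transition state is early.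

That leaves the energies, and one convention is needed for them: energies are given in electronic energy with zero-point energy at ωB97M-V/def2-TZVP//B3LYP-D3(BJ)/def2-SVP in the gas phase, unless something else is named, and a barrier is counted from the separated molecules. Start with the orbitals of the two partners, where the gap from the HOMO of partner B to the LUMO of partner A at B3LYP-D3(BJ)/def2-SVP, 4.5 eV, is smaller than the gap from the HOMO of partner A to the LUMO of partner B at B3LYP-D3(BJ)/def2-SVP, 7.6 eV. Next comes the whole step, with a reaction energy in electronic energy with zero-point energy between the separate, relaxed molecules of the two sides at ωB97M-V/def2-TZVP//B3LYP-D3(BJ)/def2-SVP in the gas phase that comes to -41.4 kcal/mol. Splitting the climb into shaping and contact, the 18.5 kcal/mol of electronic energy to distort partner A, the 16.6 kcal/mol of electronic energy to distort partner B and the electronic interaction energy of -16.2 kcal/mol between them add up to the barrier of 18.9 kcal/mol in electronic energy above the separated molecules at B3LYP-D3(BJ)/def2-SVP in the gas phase. Between the two partners, the electronic distortion energy of partner B at B3LYP-D3(BJ)/def2-SVP in the gas phase, 16.6 kcal/mol, is smaller than that of partner A, 18.5 kcal/mol.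

Finally, your question about height has its answer in a barrier of 25.0 kcal/mol in electronic energy with zero-point energy above the separated molecules at ωB97M-V/def2-TZVP//B3LYP-D3(BJ)/def2-SVP in the gas phase. The blind forecast of 26.0 kcal/mol for the barrier in electronic energy with zero-point energy above the separated molecules at ωB97M-V/def2-TZVP//B3LYP-D3(BJ)/def2-SVP in the gas phase came out 1.0 kcal/mol too high, which counts as a hit.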